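Reading `C[N:9]=[C:8]=Nc1ccccn1.[O:2]=[CH:4][OH:6]>>C[NH:9]/[C:8](=N/c1ccccn1)[O:2][CH:4]=[O:6]`, two bonds have to be made, N9-H6 and C8-O2, and one has to be broken, O6-H6. The step drawn here, read from left to right, is an addition of a carboxylic acid to a carbodiimide over a ring of six, giving the O-acylisourea. Partner A is `C[N:9]=[C:8]=Nc1ccccn1`, which bears C8 and N9, and partner B is `[O:2]=[CH:4][OH:6]`, which bears O2, H6, C4 and O6.

Look at where the atoms go. H6 leaves O6 and ends up on N9, the nitrogen that carries the methyl group. O2, the doubly bonded oxygen of partner B, ends up on C8, the central carbon between the two nitrogens. The other nitrogen on C8 carries the pyridine ring and keeps its double bond in the product. In the same step, N9-C8 drops to a single bond, O2-C4 drops to a single bond and C4-O6 rises to a double bond.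

That leaves three things open. Does the hydrogen move ahead of the new carbon-oxygen bond, or alongside it? Which partner gives up electrons? And what does it cost to bend each partner into shape?

Take the saddle point. The optimised structure has lengths of 1.17 Å for N9-H6 and 2.14 Å for C8-O2 and 1.34 Å for O6-H6 at the transition state. For scale, the ends of the path have O6-H6 at 1.00 Å at the reactant end of the path, N9-H6 at 1.01 Å at the product end of the path and C8-O2 at 1.41 Å.

Charges are IAO charges and bond orders are Wiberg bond orders in the IAO basis, at B3LYP-D3(BJ)/def2-SVP. How far has each bond come? N9-H6 has made 59% of its change in bond order at the transition state, and O6-H6 has made 60% of its change in bond order. For the new carbon-oxygen bond, C8-O2 has made 23% of its change in bond order. And the timing along the path? Along the path O6-H6 and N9-H6 change together, while along the path O6-H6 changes before C8-O2. Where does the structure stand between the two ends? The saddle point is central, and along the path the bonds change in one stage.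

Now the electrons. In the computed structure, partner A has given up 0.23 e of charge at the transition state, and partner B has taken up 0.23 e of charge at the transition state. On the orbital side, the gap from the HOMO of partner A to the LUMO of partner B at B3LYP-D3(BJ)/def2-SVP, 6.3 eV, is smaller than the gap from the HOMO of partner B to the LUMO of partner A at B3LYP-D3(BJ)/def2-SVP, 7.0 eV.

Unless something else is named, barriers are counted from the separated molecules and given in electronic energy, in the gas phase, at ωB97M-V/def2-TZVP//B3LYP-D3(BJ)/def2-SVP. How high is the climb? The calculation gives a 10.6 kcal/mol barrier at ωB97M-V/def2-TZVP//B3LYP-D3(BJ)/def2-SVP in the gas phase, in electronic energy, above the separated molecules. And the cost of bending? The electronic distortion energy of partner B at B3LYP-D3(BJ)/def2-SVP in the gas phase, 39.1 kcal/mol, is larger than that of partner A, 19.2 kcal/mol. Against that cost stands an electronic interaction energy of -54.5 kcal/mol between the two distorted partners at the transition state at B3LYP-D3(BJ)/def2-SVP in the gas phase. Where does the step end? In the calculation, it ends with a -18.3 kcal/mol reaction energy at ωB97M-V/def2-TZVP//B3LYP-D3(BJ)/def2-SVP in the gas phase, in electronic energy, between the separate, relaxed molecules of the two sides.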